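On seeing `C[NH:4][CH:7](N)[O:2][C:5](C)(C)C>>C[NH:4][C:5](C)(C)C.N[CH:7]=[O:2]`, the forecaster thought of a four-centre rearrangement that would hand the tert-butyl carbon C5 from O2 to N4.

What do the drawn structures fix? C5 carries three methyl groups and is bonded to O2. C7 carries O2, N4 and an amino group, and N4 carries a methyl group. C5-N4 forms, C5-O2 and C7-N4 break, and C7-O2 rises to a double bond in `N[CH:7]=[O:2]`, which leaves beside the amine `C[NH:4][C:5](C)(C)C`. The transition state has a ring of four atoms: N4, C7, O2 and C5.

How hard should such a shift be? The forecaster reasoned that moving a saturated carbon across so small a ring would be difficult, because the migrating carbon could not keep good overlap with the leaving oxygen and the arriving nitrogen at once. The forecaster thought the three methyl groups would help by stabilising positive charge on C5. It pictured a transition state with considerable ion-pair character and a nearly planar C5 between O2 and N4. It also judged that N4 would be a good nucleophile toward the incipient cation. The forecaster concluded that these aids would still leave a difficult shift, and it guessed a single figure for the barrier.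

What should the changing bonds look like at the top of the climb? The forecaster expected C5-N4 to be still forming there, with weak bonding to C5 on both sides. It reasoned that O2 would donate a lone pair into C7 as C7-N4 stretched. The forecaster expected C7-N4 to be partly broken at that point.

Where should the transition state sit along the path? The forecaster judged that it would resemble neither the reactant nor the products and would be central.

How high is the climb? Energies are given in electronic energy at ωB97M-V/def2-TZVP//B3LYP-D3(BJ)/def2-SVP in the gas phase, unless something else is named, and a barrier is counted from the minimum at the reactant end of the path. In the calculation, the barrier in electronic energy above the minimum at the reactant end of the path in the gas phase, always with the saddle point and the minima on both sides as optimised at B3LYP-D3(BJ)/def2-SVP, comes to 65.9 kcal/mol at B3LYP-D3(BJ)/def2-SVP, 74.0 kcal/mol at M06-2X/def2-TZVP and 70.7 kcal/mol at ωB97M-V/def2-TZVP. The blind forecast of 45.0 kcal/mol for the barrier in electronic energy above the minimum at the reactant end of the path at ωB97M-V/def2-TZVP//B3LYP-D3(BJ)/def2-SVP in the gas phase was 25.7 kcal/mol too low.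

What does the step as a whole come to? For the complete change, the calculation arrives at a reaction energy in electronic energy between the minima at the two ends of the path at ωB97M-V/def2-TZVP//B3LYP-D3(BJ)/def2-SVP in the gas phase that comes to -6.6 kcal/mol.

What distance does the new bond between C5 and N4 have? The optimised structures have C5-N4 at 1.48 Å at the product end of the path and C5-N4 at 2.34 Å at the transition state. The forecast of 2.30 Å for C5-N4 was 0.04 Å too short, which counts as a hit.

And the bond that N4 gives up at C7? The computed geometries give C7-N4 at 1.44 Å at the reactant end of the path and C7-N4 at 1.49 Å at the transition state. The forecast of 1.90 Å for C7-N4 was 0.41 Å too long.

What remains is the character of the whole motion, and the oxygen side comes in here. The bond orders are of Wiberg's kind, in the IAO basis and the charges are IAO charges, at B3LYP-D3(BJ)/def2-SVP. The departing oxygen shows C5-O2 at 1.44 Å at the reactant end of the path and C5-O2 at 2.33 Å at the transition state. The optimised geometry carries C5-O2 with a bond order of 0.29, C5-N4 with a bond order of 0.29 and C7-N4 with a bond order of 0.89. Between the atoms of the coming carbonyl group, the calculation has C7-O2 with a bond order of 1.16. The oxygen atom carries -0.43 e on O2 at the reactant end of the path and -0.67 e on O2 at the transition state. The nitrogen atom carries -0.41 e on N4 at the reactant end of the path and -0.32 e on N4 at the transition state.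

Counted as progress, C5-O2 has made 68% of its change in bond order, and C5-N4 has made 30% of its change in bond order. C7-N4 has made 11% of its change in bond order. The three forming and breaking bonds have made 37% of their change in bond order on average, and along the path the bonds change in one stage. The blind forecast that the transition state would be central does not hold: the transition state is early.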